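`COC[C:5](COC)=[C:7]=O.CO[C:2]#[CH:6]`

The question: what does this step build from its two reactants, bond by bond, and what does the calculation give for it? Two methoxymethyl groups sit on C5 of `COC[C:5](COC)=[C:7]=O`, the carbon doubly bonded to C7, and C7 carries the carbonyl oxygen. In `CO[C:2]#[CH:6]` a methoxy group sits on C2, and C6, the other alkyne carbon, carries one hydrogen. The product is `COC[C:5]1(COC)[C:7](=O)[CH:6]=[C:2]1OC`. As drawn, from left to right, this step is a [2+2] cycloaddition of a ketene with an alkyne to a cyclobutenone. The reactant with C5 and C7 is the ketene; C5 bears no hydrogen, and C7 has only C5 and oxygen as neighbours. The other reactant is the alkyne, with C6 at its terminal end. Two bonds form: C5-C2 joins the ketene carbon bearing the methoxymethyl groups to the alkyne carbon bearing oxygen, and C7-C6 joins the carbonyl carbon to the alkyne carbon bearing hydrogen. No bond is drawn as broken outright. C5-C7 drops to a single bond. C6-C2, triple in the alkyne, is drawn double in the product. The product holds a four-membered ring. In it, C5 has four carbon neighbours, C7 is a ring ketone carbon bonded to C5 and C6, and the ring double bond lies between C6 and C2.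

The two levels differ in how the energy is computed, not in the structures: the geometries are those of B3LYP-D3(BJ)/def2-SVP; reaction energies are differences between the separate, relaxed molecules of the two sides; all energies are electronic energies in the gas phase. The reaction energy of this step is -60.8 kcal/mol at B3LYP-D3(BJ)/def2-SVP, -57.9 kcal/mol at ωB97M-V/def2-TZVP; the shift is +2.9 kcal/mol. Within the class, over 108 counted steps, shifts run from +0.3 kcal/mol to +3.7 kcal/mol in eight cases of ten, with a median of +2.4 kcal/mol; this step is among those counted and lies inside that span. Given a further step of the class, the class's rule gives that step's reaction energy at ωB97M-V/def2-TZVP as the one at B3LYP-D3(BJ)/def2-SVP plus 2.4 kcal/mol; 2.1 kcal/mol is the margin (how far that span reaches from its median); it is the shift's spread that the margin measures: how near either level comes to the true value is another matter; in this class the margin exceeds half of the median shift (2.1 kcal/mol against 2.4 kcal/mol): eight of ten counted steps shift the same way, by anything from +0.3 kcal/mol to +3.7 kcal/mol, so the rule gives the direction rather than the size. On this step: -60.8 kcal/mol plus 2.4 kcal/mol gives -58.4 kcal/mol, where ωB97M-V/def2-TZVP gives -57.9 kcal/mol, a gap of 0.5 kcal/mol, inside the margin; the rule aside, 2.9 kcal/mol separates the value at B3LYP-D3(BJ)/def2-SVP from the value at ωB97M-V/def2-TZVP.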